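The bonds that have to be made and broken are named by the atom labels of the step `N[C:9](=[O:8])[CH:5](O)[NH2:4]>>N[C:9]1([NH2:4])[O:8][CH:5]1O`. What is called its class here: steps of two public data sets, computed anew, whose bonds form, break and change in order between the same elements and in the same pattern as this one's. The reactant is a neutral open chain of two carbons with six atoms other than hydrogen and no ring. C9 is the carbon of a primary amide group: it carries an unlabelled amino group and the doubly bonded oxygen O8, and its third neighbour is C5. C5 is a saturated carbon with four different substituents: one hydrogen, an unlabelled hydroxyl group, the amino nitrogen N4 and the amide carbon C9. With a nitrogen and an oxygen on one carbon, C5 is the centre of a hemiaminal. N4 bears two hydrogens, and O8 bears none. Two bonds form and one breaks. C9-N4 forms and C5-N4 breaks, so the nitrogen N4 passes from one carbon to its neighbour. C5-O8 forms, and C9-O8 drops to a single bond. The carbon-carbon bond between the two reacting carbons stays in place, and no hydrogen changes its atom. The unlabelled amino group on C9 and the hydroxyl group on C5 take no part in the bond changes. At the saddle point the reacting atoms C9, N4, C5 and O8 form a ring of four atoms. The product, an isomer of the reactant, is an oxirane: a new three-membered ring of C5, C9 and O8, with two amino groups on C9 and the hydroxyl group and hydrogen on C5. Both barriers are electronic energies in the gas phase, counted from the minimum at the reactant end of the path, on geometries from B3LYP-D3(BJ)/def2-SVP. This step's barrier is 79.0 kcal/mol at M06-2X/def2-TZVP and 77.1 kcal/mol at ωB97M-V/def2-TZVP: it moves by -1.9 kcal/mol. The class's own record, 96 steps computed alike: a median move of -0.6 kcal/mol, eight of ten from -2.4 kcal/mol to +0.5 kcal/mol: this step lies inside that span. In eight of ten or more of these steps the class's median, added to the barrier at M06-2X/def2-TZVP, gave the barrier at ωB97M-V/def2-TZVP to within 1.8 kcal/mol: on a next step of the class computed alike allow for that much. This step's own sum, 78.4 kcal/mol, misses its barrier at ωB97M-V/def2-TZVP by 1.3 kcal/mol: within the allowance; without the median added the miss is 1.9 kcal/mol; this step is one of the 96 steps counted.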